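`CCC/[C:3](C)=[S+:7]/[O-:2].CC(C)[C:8]#[CH:9]`

In the sulfur-containing reactant, C3 carries a propyl group and a methyl group and is joined by a double bond to S7. S7 bears the formal positive charge, and O2, the only other atom on S7, bears the formal negative charge. In the alkyne, C8 carries an isopropyl group, and C9 is the terminal carbon with its hydrogen; C8-C9 is the triple bond. The reaction as drawn is `CCC/[C:3](C)=[S+:7]/[O-:2].CC(C)[C:8]#[CH:9]>>CCC[C@@:3]1(C)[S:7][O:2][CH:9]=[C:8]1C(C)C`. As drawn, from left to right, this step is a 1,3-dipolar cycloaddition of a sulfine (a thiocarbonyl oxide) to an alkyne. Read from the drawing, C3-C8 and O2-C9 are the two bonds that form. They tie the chain of C3, S7 and O2 to the two alkyne carbons, so a ring of five atoms closes, running C3, S7, O2, C9, C8. C3-S7 drops to a single bond. C8-C9 is drawn as a double bond in the ring. S7 and O2 remain bonded to each other, and the drawing of the product carries no formal charges. C3 now holds four different substituents: the propyl group, the methyl group, S7 and C8. The isopropyl group stays on C8, next to C3 in the ring, and the hydrogen stays on C9, next to O2. The drawing leaves open how the two ends of the path are connected. Does an intermediate lie between them? The path runs in one stage. Throughout, the level is B3LYP-D3(BJ)/def2-SVP in the gas phase and the energies are given in electronic energy, unless something else is named; a barrier is counted from the complex of the two partners. Likewise, by bond order is meant the Wiberg bond order in the IAO basis, by charge the IAO charge. The atoms to look at on the climb are C3 and C8, and O2 and C9, the pairs that carry the new bonds. At 26% of the stretch of the path in which the bonds change the electronic energy at B3LYP-D3(BJ)/def2-SVP in the gas phase is 20.0 kcal/mol above the complex of the two partners, with C3-C8 at 2.46 Å (bond order 0.17), O2-C9 at 2.21 Å (0.19). Where does the transition state lie? The transition state lies at 40% of the stretch of the path in which the bonds change, and judged by how far the bond changes have come, the transition state is early. How high does it stand? The calculation finds a barrier of 22.5 kcal/mol in electronic energy above the complex of the two partners at B3LYP-D3(BJ)/def2-SVP in the gas phase. A second evaluation on the same geometry comes to a barrier of 30.6 kcal/mol in electronic energy above the complex of the two partners at ωB97M-V/def2-TZVP//B3LYP-D3(BJ)/def2-SVP in the gas phase. How do the two new bonds stand against each other at this saddle point? At the transition state, C3-C8 and O2-C9 are about equally far along. Where does each of them reach the midpoint of its change? C3-C8 reaches half of its change at 52% of the stretch of the path in which the bonds change, and O2-C9 reaches half of its change at 52% of that stretch. The same two pairs of atoms, C3 with C8 and O2 with C9, now come back into view. At 77% of the stretch of the path in which the bonds change the electronic energy at B3LYP-D3(BJ)/def2-SVP in the gas phase is 5.9 kcal/mol below the complex of the two partners, with C3-C8 at 1.93 Å (bond order 0.79), O2-C9 at 1.60 Å (0.88). At 77% of that stretch the path is not yet at its end: the energy there lies 42.6 kcal/mol above the minimum at the product end of the path. The calculation assigns the step a -48.5 kcal/mol reaction energy in electronic energy between the minima at the two ends of the path at B3LYP-D3(BJ)/def2-SVP in the gas phase. A basis as small as def2-SVP describes oxidised sulfur poorly. This step's reaction energy is better taken from ωB97M-V/def2-TZVP, which on the same geometries gives -39.2 kcal/mol.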